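`O=[c:4]1[o:1][n:8][c:6](-[c:3]2cccc(Cl)c2)[o:2]1>>O=[C:4]=[O:1].Clc1ccc[c:3]([N:8]=[C:6]=[O:2])c1`

`O=[c:4]1[o:1][n:8][c:6](-[c:3]2ccccn2)[o:2]1>>O=[C:4]=[O:1].c1cc[c:3]([N:8]=[C:6]=[O:2])nc1`

The two reactions shown share their class: either one, taken from left to right as drawn, is a loss of carbon dioxide from a dioxazolone to an isocyanate (the Lossen type).

Both the 3-chlorophenyl member and the 2-pyridyl member have one molecule on the left-hand side: a five-membered ring of C4, O1, N8, C6 and O2, with an exocyclic oxygen on C4 and a six-membered ring attached to C6 through C3. Both have two molecules on the right-hand side: carbon dioxide, which holds C4 and O1, and an isocyanate, in which C3 is bonded to N8 of the chain N8, C6, O2. The bond changes are the same in the two members. C3-N8 is a new bond. C3-C6, N8-O1 and C4-O2 are gone, so the five-membered ring is absent from the right-hand side. C6-O2 rises to a double bond, and O1-C4 rises to a double bond. The one group that differs is the six-membered ring that contains C3. In the 3-chlorophenyl member, it is a carbon ring with chlorine on a ring carbon separated from C3 by one ring atom. In the 2-pyridyl member, a ring nitrogen is bonded directly to C3. This group stands on C6 on the left-hand side and on N8 on the right-hand side. C3 is thus an atom whose bonds change; the ring nitrogen stands next to it, and the chlorine stands further off. Carbon dioxide holds no part of this group.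

Lower means further towards the negative; at 1.0 kcal/mol or less apart, two reaction energies are too close to call; only the medium changes; the reaction energies stay electronic and at B3LYP-D3(BJ)/def2-SVP; one definition serves both members: right-hand side less left-hand side, taken between the separate, relaxed molecules of the two sides; in the solvent model no structure is relaxed again: reactants and products stand as optimised in the gas phase. In the gas phase the reaction energy of the 3-chlorophenyl member is -41.6 kcal/mol and that of the 2-pyridyl member -47.1 kcal/mol; the 2-pyridyl member's reaction energy is the lower of the two, by 5.5 kcal/mol. The reaction energies in a conductor-like polarizable continuum model of toluene are -41.1 kcal/mol (the 3-chlorophenyl member) and -45.9 kcal/mol (the 2-pyridyl member), so that the 2-pyridyl member lies 4.8 kcal/mol lower. On paper, the 2-pyridyl member's reaction forwards and the 3-chlorophenyl member's backwards add up to an exchange, whose energy is the 2-pyridyl member's reaction energy less the 3-chlorophenyl member's. The 3-chlorophenyl member's reaction energy shifts by +0.5 kcal/mol between the gas phase and the conductor-like model of toluene; the 2-pyridyl member's shifts by +1.2 kcal/mol; the difference was -5.5 kcal/mol and becomes -4.8 kcal/mol: a change of 0.7 kcal/mol. For 269 pairs from 190 reactions of the class, signs aside, the median is 0.6 kcal/mol for a reaction energy's shift and 0.1 kcal/mol for a difference's change, and 0.3 kcal/mol bounds the change in eight pairs out of ten; a lower member is named in the gas phase in 104 pairs; in the conductor-like model of toluene that member stays lower in 100, gives way in none, and the call is too close in 4; this pair is part of that count. On a further pair from this class, the difference in the conductor-like model of toluene can be put equal to the one in the gas phase, a rule that is off by 0.3 kcal/mol or less eight times out of ten; in 100 of the 104 ranked pairs the lower member stays the same; single reaction energies are shifted at least twice as much, 0.6 kcal/mol against 0.1 kcal/mol in the median; the 0.3 kcal/mol reflects how the differences scatter, not how accurate the continuum model is. For this pair the rule is off by 0.7 kcal/mol, a miss outside the 0.3 kcal/mol that covers eight pairs in ten; the ranking is the same both times: the 2-pyridyl member lies lower in the gas phase and in the conductor-like model of toluene.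

How often such an estimate holds was counted on some computed cases of the class; for further cases it may hold less often.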